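Across the step each molecule keeps every bond it began with, and its end is drawn exactly as its start; only the angle between two joined rings is in play. In each the step is a turn around the bond linking two aromatic rings, through the plane. This discussion takes each case in turn, reading the groups around the axis before any energy is given. Both geometries and energies stem from the neural network potential OrbMol v2.

The first case is compound P, `C(=N\[H])(/N=[c:7]1\sc[c:6]([n:3]1-[c:4]1[cH:8]ccc[c:1]1OC)-[c:2]1ccccc1)c1ncccc1`, in which N3-C4 joins a thiazole-type ring, holding one sulfur and one nitrogen, to a benzene ring. Of the four atoms beside the axis of compound P, C1 bears a methoxy group, C8 bears a hydrogen, C6 bears an aryl ring and C7 bears a nitrogen substituent. The aryl ring on C6 is a phenyl group attached through C6-C2, and the nitrogen on C7 leads on to a carbon carrying an imine and a pyridine ring. Going through the plane brings C6 of compound P past C8 and C7 past C1.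

The second case is compound Q, `C1C(c2c[c:11]([n:9](-[c:13]3[cH:10]ccc[c:15]3OC)[n:16]2)-[c:12]2cc(Cl)ncc2)CC(C)(OC1(C)C)C`, where N9-C13 joins a pyrazole ring to a benzene ring. Around N9-C13 of compound Q, C15 bears a methoxy group, C10 bears a hydrogen, C11 bears an aryl ring and N16 is bare. The aryl ring on C11 is a chloropyridine attached through C11-C12, and the ring carbon next to N16 carries a saturated oxygen ring with four methyl groups. In the flat form of compound Q C11 lines up with C10, and N16 with C15.

The third case is compound R, `c1cc(-c2ccc[c:20](c2)-[c:24]2n3cc(ccc3[n:23][c:19]2-[c:18]2[cH:22]ccc[c:17]2[O:21]C)-c2cscc2)ccc1`, where C18-C19 joins a benzene ring to the imidazole portion of a fused imidazopyridine. Next to the axis of compound R, C22 bears a hydrogen, C17 bears a methoxy group, N23 is bare and C24 bears an aryl ring. The aryl ring on C24 is a benzene ring attached through C24-C20 and carrying a phenyl group of its own, while the pyridine portion of the fused system carries a thienyl ring. Going through the plane brings C17 of compound R past N23 and C22 past C24.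

With these neighbours laid out side by side, how do the barriers rank? The scale is gas-phase electronic energy, from the first minimum. The calculation yields a climb of 28.5 kcal/mol to the saddle point for compound P. Beside it stand a 12.6 kcal/mol barrier for compound Q and a 6.2 kcal/mol barrier for compound R. One starting conformer of each molecule was followed. Each path runs from a first minimum over the saddle point to a second minimum. The barriers rise in the order compound R, compound Q, compound P.

The geometries along each path fill in the motion. The twist of one ring against the other of compound P reads 15° in the transition structure, against about 65° in the first minimum and about 75° in the second minimum. Where C6 of compound P passes C8, C2···H8 closes to 2.21 Å at the saddle point. End minus start of compound P comes to 0.4 kcal/mol, and the two count as level. The twist of one ring against the other of compound Q reads 1° in the transition structure, against about 75° in the first minimum and about 70° in the second minimum. On the edge where C11 of compound Q faces C10, the closest contact at the saddle point is C12···H10 at 2.21 Å. A turn about C11-C12 of compound Q comes with the motion. End minus start of compound Q is 0.2 kcal/mol, too little to call one the lower. The twist of one ring against the other of compound R reads 0° in the transition structure, against about 85° in the first minimum and about 60° in the second minimum. At the saddle point, where C17 of compound R meets N23, O21···N23 is down to 2.65 Å. The group joined through C24-C20 of compound R turns as well. The end minus the start of compound R is 0.5 kcal/mol, too little to call one the lower.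

Each molecule has a single located transition state here, and more may exist. Each figure above belongs to that single path. The potential stands in for ωB97M-V with def2-TZVPD. The rings around each axis vary from case to case, as the drawings display. These are different molecules, so a gap in barrier need not come from the axis alone.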